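`CS[C:8](=[S:5])[O:7][C:3](C)(C)[CH2:9]COC(C)=O>>CS[C:8]([SH:5])=[O:7].CC(=O)OC[CH:9]=[C:3](C)C`

`CS[C:8](=[S:5])[O:7][C:3](C)(C)[CH2:9]C(=O)C(F)(F)F>>CS[C:8]([SH:5])=[O:7].C[C:3](C)=[CH:9]C(=O)C(F)(F)F`

Taken from left to right as drawn, each of the two reactions is a Chugaev elimination.

One group separates these two reactions: the acetoxymethyl member carries an acetoxymethyl group on C9, and the trifluoroacetyl member carries a trifluoroacetyl group on that same atom. On the left-hand side, each member is one molecule. C8 bears a methylthio group, a double bond to S5 and a single bond to O7; O7 is joined to C3, which bears two methyl groups; and C3 is joined to C9, which holds H9 and the changed group. On the right-hand side, each member is two molecules. One, common to both reactions, has C8 bearing the methylthio group, a double bond to O7 and a single bond to S5, with the former H9 on S5. The other is an alkene with two methyl groups on C3 and the changed group on C9.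

In both reactions, H9-S5 forms. H9-C9 breaks, and C3-O7 breaks. C9-C3 rises to a double bond, O7-C8 rises to a double bond, and C8-S5 drops to a single bond.

The changed group sits on C9 on both sides, directly on an atom whose bonds change. In the acetoxymethyl member, a methylene carbon links C9 to the oxygen of the ester group. In the trifluoroacetyl member, the carbonyl carbon is itself bonded to C9, and the trifluoromethyl group stands on that carbonyl carbon.

Two reaction energies within 1.0 kcal/mol of each other are too close to call; otherwise the more negative one is named as the lower; the structures of reactants and products were optimised once, in the gas phase, and both media use them; either member's reaction energy is a difference between the separate, relaxed molecules of the two sides: right-hand side less left-hand side; the reaction energies compared are electronic ones, from the single level B3LYP-D3(BJ)/def2-SVP.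

Taken in the gas phase, the reaction energy is 15.9 kcal/mol in the acetoxymethyl member's case and 8.3 kcal/mol in the trifluoroacetyl member's; the two differ by 7.6 kcal/mol, with the trifluoroacetyl member the lower.

In a conductor-like polarizable continuum model of toluene the acetoxymethyl member shows a reaction energy of 15.3 kcal/mol, the trifluoroacetyl member one of 7.1 kcal/mol: the trifluoroacetyl member is lower in reaction energy by 8.2 kcal/mol.

The difference, the trifluoroacetyl member's reaction energy less the acetoxymethyl member's, is itself a reaction energy: that of a formal exchange, the trifluoroacetyl member's reaction run forwards and the acetoxymethyl member's run backwards.

Putting the conductor-like model of toluene in place of the gas phase shifts the acetoxymethyl member's reaction energy by -0.6 kcal/mol and the trifluoroacetyl member's by -1.2 kcal/mol: the difference goes from -7.6 kcal/mol to -8.2 kcal/mol, a change of 0.6 kcal/mol.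

In this class, where 124 pairs of 141 reactions are counted, a pair's difference changes by a median of 0.3 kcal/mol, against 0.8 kcal/mol for a reaction energy alone, both as sizes; in eight pairs out of ten the change is 0.6 kcal/mol or less; 96 pairs can be ranked in the gas phase, and in the conductor-like model of toluene the ranking is unchanged in 90, reversed in none and lost, as too close, in 6; this pair was itself counted for the class.

On a further pair from this class, carry the difference in the gas phase over unchanged; eight times out of ten the difference in the conductor-like model of toluene lies within 0.6 kcal/mol of that; of the 96 ranked pairs the ranking survives in 90; single reaction energies are shifted at least twice as much, 0.8 kcal/mol against 0.3 kcal/mol in the median; agreement between the two settings is counted; the accuracy of the continuum model is a separate matter.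

The rule, applied to this pair, misses by 0.6 kcal/mol, within the 0.6 kcal/mol allowed; in the gas phase as in the conductor-like model of toluene, the lower reaction energy belongs to the trifluoroacetyl member.

How often such an estimate holds was counted on some computed cases of the class; for further cases it may hold less often.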